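`CC[N:9]=[N+:5]=[N-:4].C/[CH:3]=[CH:6]\OC(F)(F)F`

A student asks: "If the group on N9 of the azide is ethyl, isopropyl, methoxymethyl or allyl, what becomes of its cycloaddition to the fluorinated alkene?"

How high is the barrier with each of these four groups, and what else about the reaction can be set beside it? Let us take this slowly, and begin with the drawing, since a good deal can be read there with a pencil and no calculation at all. Here is the ethyl case, with the reacting atoms numbered: `CC[N:9]=[N+:5]=[N-:4].C/[CH:3]=[CH:6]\OC(F)(F)F>>CC[N:9]1[N:5]=[N:4][C@H:3](C)[C@@H:6]1OC(F)(F)F`.

Start with the azide. It is a chain of three nitrogens, N9, N5 and N4, with the group in question on N9, a formal positive charge on N5 and a formal negative charge on N4. Now the partner, `C/[CH:3]=[CH:6]\OC(F)(F)F`. It is an alkene whose two carbons are C3 and C6. C3 carries a methyl group, and C6 carries the trifluoromethoxy group through its oxygen.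

Two bonds form, N9-C6 and N4-C3. Note which ends meet: the nitrogen that bears the group meets the carbon that bears oxygen, and the end nitrogen meets the carbon that bears the methyl group. Count the reacting atoms as you go round: N9, N5, N4, C3, C6. They form a ring of five atoms at the transition state, in every member of the series. In the product, C6-C3 drops to a single bond and N9-N5 drops to a single bond, and the formal charges of the azide are gone. N9 is now bonded to its group, to N5 and to C6.

All of that is common ground. What differs sits on N9 alone. Besides the ethyl azide of the scheme, the series has the isopropyl member `CC(C)N=[N+]=[N-]`, the methoxymethyl member `COCN=[N+]=[N-]` and the allyl member `C=CCN=[N+]=[N-]`. Each gives a ring with the same connections, for instance `COCN1N=N[C@@H](C)[C@H]1OC(F)(F)F` from the methoxymethyl member. So the varied group stands directly on an atom that takes up a new bond, while the group's own atoms take up none.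

There are two ways to sort the four. Look at the carbon bonded to N9. In the ethyl, methoxymethyl and allyl members it carries two hydrogens and one other group, and in the isopropyl member it carries one hydrogen and two methyl groups. Then look at what each group contains. The ethyl and isopropyl groups are saturated carbon and hydrogen only, the methoxymethyl group contains an oxygen, and the allyl group contains a carbon-carbon double bond. That is everything the drawing offers. It tells us where the change sits and leaves the energies open.

So, how high is the climb, and does it differ from group to group? To settle how energies are counted, here the level is ωB97M-V/def2-TZVP//B3LYP-D3(BJ)/def2-SVP in the gas phase, energies are told in electronic energy and a barrier is measured from the separated molecules, save where something else is named.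

The calculation places the four members in rising order of the barrier in electronic energy above the separated molecules at ωB97M-V/def2-TZVP//B3LYP-D3(BJ)/def2-SVP in the gas phase: the ethyl member, 20.5 kcal/mol, and the isopropyl member, 20.7 kcal/mol, and the methoxymethyl member, 20.8 kcal/mol, and the allyl member, 20.9 kcal/mol, about the same. The whole span is a range of 0.4 kcal/mol between the lowest and the highest value of the barrier in electronic energy above the separated molecules at ωB97M-V/def2-TZVP//B3LYP-D3(BJ)/def2-SVP in the gas phase in the series. A second look, from the energies of the geometry step, gives a range of 0.3 kcal/mol between the lowest and the highest value of the barrier in electronic energy above the separated molecules at B3LYP-D3(BJ)/def2-SVP in the gas phase in the series.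

Now you will want something to lay beside those barriers. Take one quantity at a time, and begin at the other end of the path: how much energy separates the reactants from the product ring? Start with a reaction energy of -36.4 kcal/mol in electronic energy between the separate, relaxed molecules of the two sides at ωB97M-V/def2-TZVP//B3LYP-D3(BJ)/def2-SVP in the gas phase for the ethyl member. Next comes a reaction energy of -35.2 kcal/mol in electronic energy between the separate, relaxed molecules of the two sides at ωB97M-V/def2-TZVP//B3LYP-D3(BJ)/def2-SVP in the gas phase for the isopropyl member. Then there is a reaction energy of -36.1 kcal/mol in electronic energy between the separate, relaxed molecules of the two sides at ωB97M-V/def2-TZVP//B3LYP-D3(BJ)/def2-SVP in the gas phase for the methoxymethyl member. The remaining entry is a reaction energy of -35.6 kcal/mol in electronic energy between the separate, relaxed molecules of the two sides at ωB97M-V/def2-TZVP//B3LYP-D3(BJ)/def2-SVP in the gas phase for the allyl member. Put those four values next to the barriers and read the two sets for yourself.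

Then comes the saddle point itself. The structures tell us which two bonds are being made there, and they leave open how long each one is. What do the optimised geometries show, member by member? In the first pair, N4-C3 at the transition state of the ethyl member, 2.11 Å, is shorter than N9-C6, 2.16 Å, and N4-C3 at the transition state of the isopropyl member, 2.10 Å, is shorter than N9-C6, 2.15 Å. In the second pair, N4-C3 at the transition state of the methoxymethyl member, 2.06 Å, is shorter than N9-C6, 2.17 Å, and N9-C6 at the transition state of the allyl member, 2.18 Å, is longer than N4-C3, 2.09 Å.

A length is one view of a bond. For the second view, the bond orders are of Wiberg's kind, in the IAO basis, at B3LYP-D3(BJ)/def2-SVP. How far have the new bonds come at the saddle point? The two forming bonds have made 34% of their change in bond order on average at the transition state of the ethyl member, and the two forming bonds have made 35% of their change in bond order on average at the transition state of the isopropyl member. For the other two groups, the two forming bonds have made 36% of their change in bond order on average at the transition state of the methoxymethyl member, and the two forming bonds have made 34% of their change in bond order on average at the transition state of the allyl member.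

One quantity remains: how evenly do the two bonds change on the way up? The optimised structures carry a synchronicity of 0.90 at the transition state of the ethyl member and a synchronicity of 0.89 at the transition state of the isopropyl member. Beside these stand a synchronicity of 0.86 at the transition state of the methoxymethyl member and a synchronicity of 0.88 at the transition state of the allyl member.

Where on the path, then, does the saddle point lie? The transition state is early in all four members.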